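Question: how does the alkynyl group of `CC#[C:6]/[C:5]([NH2:7])=[CH:4]/C` travel from C5 to C4 to give `CC#CC(C)[C-]=[NH2+]`, where along the path does the transition state lie, and how high is it?

Begin with the groups as drawn. C5 carries the amino nitrogen N7, the alkynyl carbon C6, and a double bond to C4. C4 bears a methyl group and one hydrogen. C6 belongs to a triple bond whose other end carries a methyl group. In the product C6 is attached to C4, while C5 keeps only C4 and N7 as neighbours and is drawn with a negative formal charge next to a positive one on N7. The labelled reaction is `CC#[C:6]/[C:5](=[CH:4]/C)[NH2:7]>>CC#[C:6][CH:4](C)[C-:5]=[NH2+:7]`. C4-C6 forms and C5-C6 breaks. In the drawings C5-C4 drops to a single bond and C5-N7 rises to a double bond. C4, C5 and C6 make up a three-membered ring at the transition state, and C5-N7 lies outside that ring.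

What would one expect from the structures alone? The forecaster reasoned that the alkynyl group could bridge C4 and C5 in a three-centre arrangement, so that the shift should pass through a single bridged transition state with no intermediate. It reasoned that a conjugated enamine is being turned into a reactive species, so the step should be a steep climb. The transition state was therefore expected to be late. The forecaster pictured the old bond to C5 as largely gone there while the new bond to C4 would still be forming, so that the breaking would run ahead of the making. For the height, the forecaster thought the climb to the product would supply the main part, with an intrinsic cost of migration expected on top.

Now the path itself, from the reactant end to the product end. Two conventions are needed: by bond order is meant the Wiberg bond order in the IAO basis, and what follows is electronic energy at B3LYP-D3(BJ)/def2-SVP in the gas phase wherever nothing else is named, with each barrier counted from the minimum at the reactant end of the path.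

The place to look at is the top of the path, where C6 is held by both carbons of the ring: at 49% of the stretch of the path in which the bonds change the electronic energy at B3LYP-D3(BJ)/def2-SVP in the gas phase is 65.9 kcal/mol above the minimum at the reactant end of the path, with C4-C6 at 1.61 Å (bond order 0.69), C5-C6 at 1.56 Å (0.78). On the location of this summit, the blind forecast that the transition state would be late does not hold: judged by how far the bond changes have come, the transition state is central. Concerning the sequence of the two bonds to C6: the forecast that C5-C6 would change before C4-C6 along the path does not hold: along the path C5-C6 lags behind C4-C6.

Beyond the top, the thing to watch is the distance from C6 to C5 and what remains of that bond near the product end. There, at 98% of the stretch of the path in which the bonds change the electronic energy at B3LYP-D3(BJ)/def2-SVP in the gas phase is 47.4 kcal/mol above the minimum at the reactant end of the path, with C4-C6 at 1.47 Å (bond order 1.00), C5-C6 at 2.09 Å (0.11). The blind forecast that the path would run in one stage holds: along the path the bonds change in one stage.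

Finally the height. The path's own summit corresponds to a barrier of 65.9 kcal/mol in electronic energy above the minimum at the reactant end of the path at B3LYP-D3(BJ)/def2-SVP in the gas phase. A single-point energy on the same geometries yields a barrier of 69.1 kcal/mol in electronic energy above the minimum at the reactant end of the path at ωB97M-V/def2-TZVP//B3LYP-D3(BJ)/def2-SVP in the gas phase. As to the number put forward beforehand, the blind forecast of 58.0 kcal/mol for the barrier in electronic energy above the minimum at the reactant end of the path at B3LYP-D3(BJ)/def2-SVP in the gas phase came out 7.9 kcal/mol too low.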